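The case brings together `c1ccc([N+:2](=[CH2:1])[O-:4])cc1` and `NC(=O)[CH:3]=[CH2:5]`, and the structures as drawn already say a good deal about the reacting atoms. In the first partner, C1 is an unsubstituted methylene carbon, doubly bonded to N2. N2 carries a formal positive charge and a phenyl ring, and it is singly bonded to O4, which carries the formal negative charge. In the second partner, C3 and C5 are the two carbons of an alkene. C3 bears the primary amide group, while C5 is a terminal methylene end. The product `NC(=O)[C@H:3]1[CH2:1][N:2](c2ccccc2)[O:4][CH2:5]1` contains a five-membered ring made of C3, C1, N2, O4 and C5, with the phenyl ring still on N2 and the amide group still on C3.

Comparison of the two sides of the equation fixes the bond changes. C1-C3 forms, and O4-C5 forms. C1-N2 drops to a single bond, and C3-C5 drops to a single bond. The oxygen is thus joined to the unsubstituted alkene carbon, and the methylene carbon of the first partner to the amide-bearing one. The path treated here passes through a transition state of exo shape, with the amide carbonyl group s-trans to the C3-C5 double bond.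

The drawings leave several matters open. Do the two new bonds change together or one after the other? Where on the path does the transition state lie? How high is the barrier, and how long are C1-C3 and O4-C5 at the top?

Two conventions are needed for what follows. Throughout, bond orders are Wiberg bond orders in the IAO basis and charges are IAO charges. Likewise, energies are given in electronic energy at B3LYP-D3(BJ)/def2-SVP in the gas phase, unless something else is named, and a barrier is counted from the complex of the two partners.

The question of sequence is taken up at once, and the calculation finds that along the path O4-C5 and C1-C3 change together. A related statement concerns the form of the path as a whole: along the path the bonds change in one stage.

The place to inspect next is the middle of the path, where the two separations between the partners and their bond orders can be read side by side. There, 50% into the stretch of the path in which the bonds change, the electronic energy at B3LYP-D3(BJ)/def2-SVP in the gas phase stands at 13.7 kcal/mol above the complex of the two partners; C1-C3 is 2.25 Å long (bond order 0.34), O4-C5 is 2.09 Å long (0.35). As to the position of the saddle point, the transition state lies at 51% of the stretch of the path in which the bonds change. For the two forming bonds there, at the transition state, O4-C5 and C1-C3 are about equally far along.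

The height of the climb is given at two levels of theory. On the geometries' own surface the computed result is a barrier in electronic energy above the complex of the two partners at B3LYP-D3(BJ)/def2-SVP in the gas phase that comes to 13.7 kcal/mol. Single-point energies on the same geometries yield a barrier in electronic energy above the complex of the two partners at ωB97M-V/def2-TZVP//B3LYP-D3(BJ)/def2-SVP in the gas phase that comes to 15.0 kcal/mol. What is shown is a gas-phase electronic energy in each case, and nothing beyond that is claimed.

What remains is the product end of the path, where the ring atoms stand close to their final arrangement and the quantities to read are again the two lengths, the two bond orders and the energy relative to the complex. In the computed path, 98% into the stretch of the path in which the bonds change, the electronic energy at B3LYP-D3(BJ)/def2-SVP in the gas phase stands at 16.7 kcal/mol below the complex of the two partners; C1-C3 is 1.65 Å long (bond order 0.91), O4-C5 is 1.55 Å long (0.88).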